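How high is the barrier when this molecule closes a ring onto its own nitrogen, and how close can a forecast from the drawings come?

Let us begin with what the forecaster could see, and what not. It had the structures, the bonds that change and the question, and it had no number from any calculation. The step as drawn is `c1(-c2ccc(cc2)C)nn(-c2ccccc2)cc1[C@H]1SC[C@@H](C(=O)O)[N:8]1CCC[CH2:9][Br:5]>>c1(C)ccc(cc1)-c1c(cn(-c2ccccc2)n1)[C@@H]1[N+:8]2([CH2:9]CCC2)[C@@H](CS1)C(O)=O.[Br-:5]`.

The reaction is a cyclisation in which an amine displaces bromide from its own chain.

The reactant holds a five-membered ring with one sulfur and one nitrogen. N8 belongs to that ring, and the two ring carbons bonded to N8 carry a pyrazole ring and a carboxylic acid group. A chain of four carbons runs from N8 to C9, and C9 carries Br5. N8-C9 forms and C9-Br5 breaks. In the products N8 carries a positive charge, and bromide stands apart as an anion.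

The forecaster reasoned that a neutral molecule must give a cation and an anion here, and it expected that separation of charge to make the climb costly. It judged that a five-membered ring should close with ease. The forecaster assumed that the groups beside the attacking nitrogen would add to the barrier. It expected the advantage of the tether to roughly cancel that penalty. The forecaster concluded that the barrier should be about that of a simple amine with a primary bromide. It argued that separating the ions would demand a substantial departure of bromide, so C9-Br5 should be strongly stretched at the saddle point. It expected N8-C9 to be partly formed there.

Now to the numbers.

Behind both geometries and energies stands a neural network potential named OrbMol v2.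

Energies are gas-phase electronic energy, measured from the reactant-side minimum, except where stated.

The computed step carries a 29.6 kcal/mol barrier. The blind forecast of 25.0 kcal/mol for the barrier ended up 4.6 kcal/mol too low. The step comes with a reaction energy of 6.7 kcal/mol from one end of the path to the other, with the products still together as an ion pair. A single initial conformer underlies the barrier.

Next come the two changing bonds, one picture beside the other. The Wiberg bond orders stem from GFN2-xTB.

The carbon-bromine bond is the first to look at. The optimised reactant has a C9-Br5 separation of 1.96 Å at the reactant end of the path. The saddle point carries a bond order of 0.52 for C9-Br5 in the transition state, with C9-Br5 measuring 2.57 Å at the transition state. The guess of 2.60 Å for C9-Br5 lay 0.03 Å too long.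

The carbon-nitrogen bond comes next. The product has N8-C9 at 1.53 Å at the product end of the path. The saddle point carries a bond order of 0.34 for N8-C9 in the transition state, with N8-C9 of length 1.99 Å at the transition state. On this new bond, the forecast of 2.02 Å for N8-C9 came out 0.03 Å too long. The potential stands in for ωB97M-V with def2-TZVPD. The uphill reaction energy belongs to the gas phase. A polar solvent stabilises the ammonium and bromide ions, and there such a ring closure runs downhill.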